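`Cl[C:7]1=[CH:6][CH:3]=[CH:4]C1.O=[N+]([O-])[C:2]#[C:8]C(F)(F)F>>O=[N+]([O-])[C:2]1=[C:8](C(F)(F)F)[C@:7]2(Cl)C[C@H:4]1[CH:3]=[CH:6]2`

`N#C[C:7]1=[CH:6][CH:3]=[CH:4]C1.O=[N+]([O-])[C:2]#[C:8]C(F)(F)F>>N#C[C@:7]12C[C@H:4]([CH:3]=[CH:6]1)[C:2]([N+](=O)[O-])=[C:8]2C(F)(F)F`

Read from left to right, both reactions drawn here are of one class: each is a Diels-Alder reaction with an alkyne as the dienophile.

The single change between the two structures is the group on C7: a chlorine atom in the chloro member, a cyano group in the cyano member. The rest of the two drawings is identical. In each member the diene is a substituted cyclopentadiene, a five-membered carbon ring in which a methylene carbon links C4 to C7 and the double bonds C7-C6 and C3-C4 are joined through C6-C3. The dienophile is the same alkyne in both: C2 carries a nitro group, C8 carries a trifluoromethyl group, and C8-C2 is the triple bond between them. In both reactions two bonds form, C7-C8 and C4-C2, joining the ends of the diene to the ends of the alkyne, and no bond breaks. C7-C6 and C3-C4 each drop to a single bond, C6-C3 rises to a double bond, and C8-C2 drops to a double bond. The varied group therefore stands directly on a reacting atom: C7 is one end of the diene and gains a bond to C8. C4, the other end, carries a hydrogen atom. Each product is a bridged bicyclic compound, a six-membered carbon ring spanned by the methylene carbon, and C7 is a bridgehead that retains the varied group.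

Either member's barrier starts from the separated molecules; each structure is the one optimised at B3LYP-D3(BJ)/def2-SVP, whatever the level of its energy; the numbers compared are electronic energies in the gas phase; at 1.0 kcal/mol or less a gap counts as too close to call.

At M06-2X/def2-TZVP one finds a barrier of 5.9 kcal/mol for the chloro member and of 9.2 kcal/mol for the cyano member; between the two lies a gap of 3.3 kcal/mol, the chloro member being the lower.

The barriers at ωB97M-V/def2-TZVP are 5.6 kcal/mol for the chloro member and 8.7 kcal/mol for the cyano member; the chloro member's is the lower by 3.1 kcal/mol.

The barriers move by -0.3 kcal/mol for the chloro member and by -0.5 kcal/mol for the cyano member between M06-2X/def2-TZVP and ωB97M-V/def2-TZVP; taken as the cyano member's barrier less the chloro member's, the gap is +3.3 kcal/mol at M06-2X/def2-TZVP and +3.1 kcal/mol at ωB97M-V/def2-TZVP, a move of 0.2 kcal/mol.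

With 107 pairs of 150 reactions of this class counted, a single barrier moves by a median of 0.3 kcal/mol, the gap of a pair by a median of 0.2 kcal/mol, signs left aside; eight of ten gaps stay within 0.3 kcal/mol; where the gap is called at M06-2X/def2-TZVP, in 65 pairs, the order holds at ωB97M-V/def2-TZVP in 62, turns in none and is too close to call in 3; this pair is one of those counted.

If a further pair of this class is in question, the gap at M06-2X/def2-TZVP stands for the gap at ωB97M-V/def2-TZVP, give or take 0.3 kcal/mol in eight cases of ten; against a gap's 0.2 kcal/mol, a barrier's own median move is 0.3 kcal/mol: more, but not twice as much; the 0.3 kcal/mol comes from the spread of the gaps' moves and says nothing of the error of either level.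

With 0.2 kcal/mol, the move of this pair's gap lies within the allowance of 0.3 kcal/mol; the order of the two holds, with the chloro member the lower at M06-2X/def2-TZVP as at ωB97M-V/def2-TZVP.

How often such an estimate holds was counted on some computed cases of the class; for further cases it may hold less often.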